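Note to self, groups at the reacting atoms come first, straight off the drawing: `CC[S@:9](=O)c1c(F)c(F)c(F)c(F)c1F.C[C:7](=[O:2])[O:4][OH:1]>>CC[S@:9](=O)(c1c(F)c(F)c(F)c(F)c1F)=[O:1].C[C:7]([OH:2])=[O:4]`.

S9 is the sulfur of `CC[S@:9](=O)c1c(F)c(F)c(F)c(F)c1F`. As drawn it carries three things: an ethyl group, a pentafluorophenyl group and one unlabelled oxygen, double-bonded to it. The ethyl group is attached through its methylene carbon, and the pentafluorophenyl group through a ring carbon. Both ring carbons next to that one bear fluorine. The ring itself has six carbons and five fluorines. S9 also carries a stereo mark in the drawing of this reactant.

The partner is `C[C:7](=[O:2])[O:4][OH:1]`, peracetic acid. C7 bears a methyl group, O2 through a double bond and O4 through a single bond. O4 is bonded to O1, and O1 bears H1. So O1 has exactly two neighbours, O4 and H1, and O2 has no hydrogen on this side of the arrow.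

The step drawn here, read from left to right, is an oxidation of a sulfoxide to a sulfone by a peracid.

Now the account, bond by bond. Two bonds form: S9-O1 and H1-O2. Two bonds break: O1-H1 and O1-O4. O1 is therefore handed over to S9, and H1 moves across to O2, all in the same step. The product `CC[S:9](=O)(=[O:1])c1c(F)c(F)c(F)c(F)c1F` has S9 bearing the ethyl group, the pentafluorophenyl group, the oxygen it already had and now O1.

On the acid side, the loss of O1 leaves C7 with O2 and O4, and the two swap roles. C7-O2 drops to a single bond. O4-C7 rises to a double bond. In `C[C:7](=[O:4])[OH:2]`, acetic acid, O2 is the hydroxyl oxygen carrying the former H1, and O4 is the carbonyl oxygen.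

Nothing in the ethyl group, the ring or the methyl group is drawn as changing. The unlabelled oxygen on S9 also keeps its double bond on both sides of the arrow. That makes four drawn bond changes to keep track of, around S9, O1, O2, O4 and H1, plus the swap at C7. The question for these notes is where along the path the saddle point of this step lies, and where that places it among steps of its class.

A bond's progress is the share made of its change in Wiberg bond order from end to end of the path; the energies, electronic, in the gas phase, at B3LYP-D3(BJ)/def2-SVP, count from the complex of the two partners. 18.7 kcal/mol up to the saddle point, -57.5 kcal/mol from end to end of the path. The saddle point has S9-O1 at 2.07 Å (bond order 0.37), H1-O2 at 1.61 Å (bond order 0.16), O1-H1 at 1.02 Å (bond order 0.70) and O1-O4 at 1.82 Å (bond order 0.49). 27%: so far, on the mean, the four forming and breaking bonds have come at the saddle point; over 47 steps of the class, computed alike, the median is 24%, and the middle eight tenths run from 21% to 26%: this step lies at the upper edge of that span, within a point of its end. Cut in two at their median reaction energy, -64.1 kcal/mol, these steps part so: the more downhill half has its saddle points at a median of 23%, the other half at 25%: 2 points apart, the more downhill half the less far along, but step by step the tie is weak (a correlation of +0.46 between reaction energy and progress; under +0.50): in this class the two halves do not part clearly; this step is of the less downhill half. Its class beside two others computed alike, in the order of their median reaction energies; each gives that median and the median of how far the bonds have come at the saddle points: this step's class, 47 steps: -64.1 kcal/mol, 24%; a 1,3-dipolar cycloaddition of a nitrile oxide to a carbonyl group, 72 steps: -27.9 kcal/mol, 30%; a loss of carbon dioxide from a 1,3,4-oxadiazol-2(3H)-one to a nitrile imine, 98 steps: +38.4 kcal/mol, 69%. Eight of ten or more of the steps of this step's class keep within 3 points of its median; allow for as much on a next step of the class. A basis as small as def2-SVP describes oxidised sulfur poorly. This step's reaction energy is better taken from ωB97M-V/def2-TZVP, which on the same geometries gives -72.4 kcal/mol. At ωB97M-V/def2-TZVP the median reaction energy for this step's class would be about -78 kcal/mol in place of -64.1 kcal/mol. At ωB97M-V/def2-TZVP the median reaction energy for the 1,3-dipolar cycloaddition of a nitrile oxide to a carbonyl group would be about -38 kcal/mol in place of -27.9 kcal/mol.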